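In `CC(=O)[C@@:2](C)([CH3:3])[S@@:8](C)=[O:5]>>CC(=O)[C:2](C)=[CH2:3].C[S:8][OH:5]`, the reactant carries on C2 an acetyl group, a methyl group, the methyl carbon C3 with its hydrogen H3, and the sulfur S8; S8 in turn bears a methyl group and the oxygen O5. The step drawn here, read from left to right, is a sulfoxide syn elimination. The reactant is one molecule, a ketone that also holds the sulfoxide group, and the product side has two. One is the ketone `[CH2:3]=[C:2](C)C(C)=O`, with a methylene end at C3 and with C2 as its other alkene carbon. The other is `C[S:8][OH:5]`, in which S8 is bonded to a methyl group and to the hydroxyl group made of O5 and the former H3. H3 passes from C3 to O5: the H3-C3 bond breaks and the H3-O5 bond forms. The C2-S8 bond breaks as well, which parts the two product molecules. C3-C2 rises to a double bond. The sulfur-oxygen bond, drawn double in the reactant, is drawn single in the product. Each reaction energy is taken between the separate, relaxed molecules of the two sides; the geometries come from B3LYP-D3(BJ)/def2-SVP and stay the same at both levels; the energies are electronic, in the gas phase. From B3LYP/def2-SVP to B3LYP-D3(BJ)/def2-SVP this step's reaction energy goes from 4.3 kcal/mol to 13.6 kcal/mol, a shift of +9.3 kcal/mol. In this class, with 87 steps counted, shifts run from +6.2 kcal/mol to +11.4 kcal/mol in eight cases of ten, with a median of +7.5 kcal/mol; this step, one of those counted, lies inside that span. For a further step of this class, its reaction energy at B3LYP/def2-SVP plus 7.5 kcal/mol stands for the one at B3LYP-D3(BJ)/def2-SVP, usually to within 3.9 kcal/mol (how far the span above reaches from its median); what the margin covers is the shift's spread among the counted steps, not the error of either level. On this step: 4.3 kcal/mol plus 7.5 kcal/mol gives 11.8 kcal/mol; the calculation at B3LYP-D3(BJ)/def2-SVP has 13.6 kcal/mol; 1.8 kcal/mol apart, inside the margin.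

How often such an estimate holds was counted on some computed cases of the class; for further cases it may hold less often.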